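`C1CCC(/[CH:3]=[CH:4]\[CH2:7][O:1][C:2]#[N:8])C1>>C1CCC([C@@H:3]([N:8]=[C:2]=[O:1])[CH:4]=[CH2:7])C1`

`Fc1c(F)c(F)c(/[CH:3]=[CH:4]\[CH2:7][O:1][C:2]#[N:8])c(F)c1F>>Fc1c(F)c(F)c([C@H:3]([N:8]=[C:2]=[O:1])[CH:4]=[CH2:7])c(F)c1F`

Read from left to right, both reactions drawn here are of one class: each is a [3,3]-sigmatropic rearrangement of an allylic cyanate or thiocyanate to an isocyanate or isothiocyanate.

Same in the cyclopentyl member and the pentafluorophenyl member: a chain of three carbons, C3, C4 and C7, with a double bond between C3 and C4 and a single bond from C4 to C7. C7 is a methylene carbon and carries O1. O1 is joined to C2, the carbon of the cyano group, and C2 is triple-bonded to N8. Each reactant is an allylic cyanate.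

The bond changes are also shared. N8-C3 forms and O1-C7 breaks. Around them, C4-C3 drops to a single bond, C7-C4 rises to a double bond, C2-O1 rises to a double bond, and N8-C2 goes from triple to double. At the transition state the reacting atoms form a ring of six atoms: C3, C4, C7, O1, C2 and N8.

The one change sits directly on C3, an atom that gains a bond. The cyclopentyl member has a saturated five-membered carbon ring there, attached through one ring carbon. The pentafluorophenyl member has a benzene ring there, also attached through one ring carbon, with fluorine on each of the other five ring carbons.

Each product is an isocyanate. C3 ends up holding N8, its hydrogen, the varied group and a vinyl group made of C4 and C7, while N8, C2 and O1 make up the isocyanate unit.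

Gaps of 1.0 kcal/mol or less are left uncalled; the energies at both levels rest on the geometries optimised at B3LYP-D3(BJ)/def2-SVP; electronic energy and the gas phase apply to every barrier here; the two barriers have the same kind of zero: the reactant at its lowest located minimum.

At M06-2X/def2-TZVP one finds a barrier of 21.5 kcal/mol for the cyclopentyl member and of 25.6 kcal/mol for the pentafluorophenyl member: the two lie 4.1 kcal/mol apart, and the cyclopentyl member has the lower barrier.

For the cyclopentyl member the barrier at ωB97M-V/def2-TZVP is 19.0 kcal/mol, for the pentafluorophenyl member it is 22.6 kcal/mol; the gap is 3.6 kcal/mol, and the lower barrier is the cyclopentyl member's.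

From M06-2X/def2-TZVP to ωB97M-V/def2-TZVP the cyclopentyl member's barrier moves by -2.5 kcal/mol and the pentafluorophenyl member's by -3.0 kcal/mol; the gap between the two, counted as the pentafluorophenyl member's barrier less the cyclopentyl member's, changes from +4.1 kcal/mol to +3.6 kcal/mol, by 0.5 kcal/mol.

With 206 pairs of 148 reactions of this class counted, barriers move by 2.4 kcal/mol in the median, gaps by 0.2 kcal/mol, each taken without its sign; in eight of ten pairs the gap moves by 0.3 kcal/mol at most; among the 139 pairs with a called gap at M06-2X/def2-TZVP the order is the same at ωB97M-V/def2-TZVP for 134, the other way round for none and too close to call for 5; the count takes in this pair too.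

Where a further pair of the class comes in, the gap at ωB97M-V/def2-TZVP is estimated as the gap at M06-2X/def2-TZVP, plus or minus 0.3 kcal/mol in eight cases of ten; against a gap's 0.2 kcal/mol, a barrier's own median move is 2.4 kcal/mol: twice as much or more; these numbers leave aside how near either level comes to the truth.

This pair's own move of the gap, 0.5 kcal/mol, lies beyond the 0.3 kcal/mol that covers eight cases of ten; the order of the two holds, with the cyclopentyl member the lower at M06-2X/def2-TZVP as at ωB97M-V/def2-TZVP.

How often such an estimate holds was counted on some computed cases of the class; for further cases it may hold less often.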